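The groups at the reacting atoms can be read directly from the drawn reaction, `C=CC[N+:2](=[CH2:7])[O-:5].C[C:4]#[C:8]Br>>C=CC[N:2]1[CH2:7][C:8](Br)=[C:4](C)[O:5]1`.

The step drawn here, read from left to right, is a 1,3-dipolar cycloaddition of a nitrone to an alkyne.

The nitrone `C=CC[N+:2](=[CH2:7])[O-:5]` carries an allyl group on its nitrogen N2, and that group is the one carbon substituent the nitrone bears apart from C7. N2 is drawn with a formal positive charge and O5 with a formal negative charge. N2 is doubly bonded to C7, a methylene end that bears two hydrogens and no other group, and singly bonded to O5, which bears nothing else. The allyl group joins N2 through its own methylene carbon, which separates N2 from the terminal carbon-carbon double bond of that group. This double bond carries no label and stands unchanged in the product.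

The alkyne `C[C:4]#[C:8]Br` has two unlike ends: C4 bears a methyl group and C8 bears a bromine atom, and neither carries a hydrogen.

Two bonds form in this step. C7-C8 is a new bond between the methylene end of the nitrone and the bromine-bearing alkyne carbon. O5-C4 is a new bond between the nitrone oxygen and the methyl-bearing alkyne carbon. C7-N2 drops to a single bond. C8-C4 drops to a double bond. N2-O5 is drawn as a single bond on both sides of the arrow. Every bond drawn in the reactants is still present in the product.

The product `C=CC[N:2]1[CH2:7][C:8](Br)=[C:4](C)[O:5]1` is a neutral ring of five members, running from N2 through C7, C8, C4 and O5 and back to N2. N2 keeps the allyl group, C8 keeps the bromine atom, and C4 keeps the methyl group. The bromine-bearing ring carbon stands next to the ring methylene, and the methyl-bearing ring carbon stands next to the ring oxygen. At the saddle point the reacting atoms form a ring of five atoms.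

At B3LYP-D3(BJ)/def2-SVP in the gas phase: electronic energies, counted from the complex of the two partners; a bond's progress is the share made of its change in Wiberg bond order between the path's two ends.

The step has a barrier of 14.8 kcal/mol and a reaction energy of -48.3 kcal/mol.

At the saddle point C7-C8 measures 2.19 Å (bond order 0.33) and O5-C4 measures 2.23 Å (bond order 0.25).

On the mean the two forming bonds have come 28% of their way at the saddle point; the 223 steps of its class computed alike show a median of 31%, eight of ten between 28% and 33%: this step lies at the lower edge of that span, within a point of its end.

Halved at the median of their reaction energies, -43.3 kcal/mol, these steps show a median of 29% at the saddle points of the more downhill half and of 32% in the other half: in this class the bonds have come less far at the saddle points of the more downhill steps; this step is of the more downhill half.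

Its class beside two others computed alike, in the order of their median reaction energies; each gives that median and the median of how far the bonds have come at the saddle points: this step's own class, 223 steps: -43.3 kcal/mol, 31%; 434 steps of the kind a 1,3-dipolar cycloaddition of an azide to an alkene: -21.0 kcal/mol, 35%; 333 steps of the kind a cheletropic loss of carbon monoxide from a cyclic ketone to a diene: +28.4 kcal/mol, 58%.

In this step's class the bonds have come within 3 points of the class's median in eight of ten or more of the steps: so much to allow for on a next step of the class; less far the more downhill that next step is.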